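For the bonds that have to be made and broken, look at the reaction as drawn: `O=[C:3]1[CH:2]=[CH:7][C@H:9]1c1ccoc1>>O=[C:3]=[CH:2]/[CH:7]=[CH:9]/c1ccoc1`. One bond breaks, C3-C9, and none forms. Around it the drawing shifts the rest: C3-C2 rises to a double bond, C7-C9 rises to a double bond, and C2-C7 drops to a single bond. As drawn, from left to right, this step is an electrocyclic ring opening of a cyclobutenone to a vinylketene.

What sits on the reacting atoms? C3 carries the carbonyl oxygen, C9 carries the furan ring and one hydrogen, and C2 and C7 carry one hydrogen each. The reactant holds a four-membered ring. In the product that ring is open, and the furan ring is still in place.

So you have some questions to put. How far has the breaking bond stretched at the transition state? Have the bonds around it moved along with it? Does charge shift onto either carbon of the breaking bond? And how high is the climb?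

One convention before we go on: by bond order is meant the Wiberg bond order in the IAO basis, by charge the IAO charge, at B3LYP-D3(BJ)/def2-SVP.

Start with the breaking bond: the optimised structure has C3-C9 measuring 1.59 Å at the reactant end of the path, and the calculation then locates C3-C9 measuring 2.10 Å at the transition state. What about its bond order? The saddle point shows a C3-C9 bond order of 0.42, and C3-C9 has covered 56% of the way to its product bond order. And the bonds around it? There you find a C3-C2 bond order of 1.30, a C7-C9 bond order of 1.26 and a C2-C7 bond order of 1.50.

Where between reactant and product does this point lie? This is a central transition state. Does anything interrupt the way there? The path runs in one stage.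

Now look at the charges on the breaking bond. Its carbonyl carbon carries 0.38 e on C3 at the reactant end of the path and 0.38 e on C3 at the transition state. The carbon bearing the furan ring carries -0.16 e on C9 at the reactant end of the path and -0.22 e on C9 at the transition state.

Now for the energy: the level is ωB97M-V/def2-TZVP//B3LYP-D3(BJ)/def2-SVP in the gas phase and the energies are given in electronic energy, unless something else is named; a barrier is counted from the minimum at the reactant end of the path. How high is the climb? The path has a barrier in electronic energy above the minimum at the reactant end of the path at ωB97M-V/def2-TZVP//B3LYP-D3(BJ)/def2-SVP in the gas phase that comes to 24.2 kcal/mol. And where does the step end? It closes with a reaction energy of -4.9 kcal/mol in electronic energy between the minima at the two ends of the path at ωB97M-V/def2-TZVP//B3LYP-D3(BJ)/def2-SVP in the gas phase.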